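How high is the barrier in `N1(C(=O)N(C(=O)C)CC1)C(=O)/[CH:4]=[CH:8]/c1ccc(F)cc1.[CH:1]1[CH:6]=[CH:9]C[CH:2]=1.O=c1c(=O)c(Nc2ccccc2)c1Nc1ccccc1>>c1(ccc([C@@H:8]2[C@@H:4](C(=O)N3C(N(C(C)=O)CC3)=O)[C@H:2]3C[C@@H:9]2[CH:6]=[CH:1]3)cc1)F.c1ccccc1Nc1c(Nc2ccccc2)c(=O)c1=O`, and how long are the two new bonds at the transition state?

At the first look, the forecaster thought that the cyclopentadiene would add across C4-C8 in one uneven act. The forecaster had the structures, the changing bonds, the method and what was asked, and no number. The reaction is a Diels-Alder reaction of an unsaturated carbonyl compound with a squaramide beside it.

Let us follow that reasoning patiently, one link at a time. The forecaster reasoned that the two nitrogen-hydrogen groups of the diphenylsquaramide should bind the imide carbonyl oxygens. That binding should draw electron density from the alkene and lower its acceptor orbital. The forecaster argued that the carbonyl group would polarise the alkene and make C8 the electrophilic end. C9 should therefore attack C8 first, with charge building at C4 and positive character developing in the diene. The forecaster expected the binding of the squaramide to increase this unevenness. It expected C8-C9 to be clearly shorter than C4-C2 in the transition structure.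

For the barrier, the forecaster assumed that the partners would lie associated before the step, and it reasoned that their mutual attraction would give the barrier no help. The forecaster judged that the aryl group on C8 would add to the barrier; it reasoned that the squaramide and the strongly accepting imide would take away from it. These effects were thought to roughly offset one another, in the forecaster's view.

Now we can turn to the calculation, and I will take your first question first. The coordinates and energies were obtained with OrbMol v2, a neural network potential. The potential approximates ωB97M-V with def2-TZVPD. Energies and geometries both carry a correction from a small network trained on like steps at the potential's target DFT level. The measure is gas-phase electronic energy, from the path's first minimum; at the start of the path the molecules lie together as a single complex. For the step as drawn, the calculation gives a barrier that comes to 17.4 kcal/mol. The blind guess of 15.0 kcal/mol for the barrier ended up 2.4 kcal/mol too low. The overall balance of the step comes to a reaction energy of -23.5 kcal/mol, between the two end minima, with the products together as one complex. The start is one located arrangement of the partners, in one conformer, which need not be the lowest.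

Before your second question, look again at the drawing. In the reactants C4-C8, C9-C6 and C1-C2 are drawn as double bonds and C6-C1 as a single bond. In the product C4-C8, C9-C6 and C1-C2 are drawn single and C6-C1 double. The bond orders are Wiberg values, taken from GFN2-xTB. The alkene and the diene show C4-C8 with a bond order of 1.40 in the transition state and C9-C6 with a bond order of 1.43. Beside these stand C6-C1 with a bond order of 1.40 and C1-C2 with a bond order of 1.48. The two new bonds show C8-C9 with a bond order of 0.35 and C4-C2 with a bond order of 0.26.

Lengths answer the rest of what you asked. The finished bonds have C8-C9 at 1.57 Å at the product end and C4-C2 measuring 1.57 Å in the path's last minimum. At the transition state the calculation returns C8-C9 at 2.13 Å in the transition structure. The guess of 2.12 Å for C8-C9 was 0.01 Å too short. The other new bond appears as C4-C2 measuring 2.28 Å in the transition state. The forecast of 2.62 Å for C4-C2 came out 0.34 Å too long. The drawing leaves out a hydrogen bond from a hydrogen on nitrogen of the diphenylsquaramide to a carbonyl oxygen (two bonds from C4), present at all three points. The carbonyl group on the alkene lies away from the diene (exo), and the other approach is not told here.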